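Bonds to break in `COC(=O)c1ccccc1-[c:7]1[n:3][n:1][n:4](C)[n:9]1>>COC(=O)c1ccccc1[C:7]#[N+:9][N-:4]C.[N:3]#[N:1]`: C7-N3 and N4-N1. Bonds to make: none of them joins atoms that start apart. C7-N9 and N1-N3 are already there in the ring, and both are drawn as triple bonds on the product side.

Notes to self, reading the left side slowly. The reactant holds a five-membered ring of one carbon and four nitrogens, a tetrazole, joined through one carbon-carbon bond to a six-membered aryl ring. Walk the ring by label: C7 to N3, N3 to N1, N1 to N4, N4 to N9, N9 back to C7. C7 is the ring's only carbon and carries the aryl ring. N4 carries the methyl group. The methyl ester stands on the aryl carbon next to the one bonded to C7; its atoms bear no labels, and none of its bonds is among the ones that change.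

Now make the two cuts. C7-N3 breaks and N4-N1 breaks. Between the cuts on one side lie N3 and N1, and they leave as a molecule of dinitrogen, with N1-N3 drawn triple. On the other side C7, N9 and N4 stay as an open chain: C7 triple-bonded to N9, N9 singly bonded to N4, N4 bearing the methyl group. As drawn, N9 carries a formal positive charge and N4 a formal negative one. One ring goes in and two molecules come out. How high is the saddle point on the way there?

No structure was relaxed in a solvent: each number there rests on single points at the gas-phase geometries and is set against the gas phase; energies are electronic, at B3LYP-D3(BJ)/def2-SVP, the barrier counted from the minimum at the reactant end of the path; 0.5 kcal/mol or less counts as about the same. In the calculation the ring opening faces a barrier of 42.1 kcal/mol in the gas phase. The aryl ring and its methyl ester stand on both sides of the arrow as drawn. The conductor-like model raises the barrier by 4.0 kcal/mol in acetonitrile and raises it by 2.2 kcal/mol in toluene. C7 keeps its bond to the aryl ring on both sides of the arrow. SMD raises the barrier by 4.9 kcal/mol in acetonitrile and raises it by 2.7 kcal/mol in toluene. For acetonitrile SMD leaves the barrier 0.9 kcal/mol above the conductor-like model's, the larger of the two gaps between the models. By charge is meant the IAO charge. The labelled atoms are C7, N3, N1, N4 and N9, the ring atoms of the reactant as drawn, and at them C7-N3 and N4-N1 break, and C7-N9 and N1-N3 are drawn as triple bonds in the products. At the transition state the labelled atoms bear 0.47 e less charge, signs aside, than at the reactant end of the path. In every 100 steps computed alike whose labelled atoms bear over 0.10 e less charge, signs aside, at the transition state, acetonitrile in the conductor-like model lowers the barrier in 31, raises it in 34 and leaves it about the same in 35: this step belongs to the 34 with the higher barrier; in SMD acetonitrile raises this step's barrier.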